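Which bonds have to be made and which broken in `C[B:3](C)[C@H:7]1[CH:9]=[CH:1][CH:4]=[C:5]1c1ccncc1>>C[B:3](C)[C@@H:9]1[CH:7]=[C:5](c2ccncc2)[CH:4]=[CH:1]1`? The new bond B3-C9 forms and B3-C7 breaks.

As drawn, from left to right, this step is a [1,5]-sigmatropic shift of a boryl group around a cyclopentadiene ring.

What is the reactant? It is a five-membered carbon ring of C7, C9, C1, C4 and C5, with C7 as its one saturated member. C7 bears one hydrogen and the boryl group, and its ring neighbours are C9 and C5. Boron, B3, bears two methyl groups besides C7, which gives it three carbon neighbours.

Where do the double bonds of the reactant stand? One joins C9 and C1, the other C4 and C5, and the single bond C1-C4 links the two.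

What sits at the other reacting atoms? C9, C1 and C4 bear one hydrogen each. C5 bears no hydrogen; it carries the pyridine ring, attached through the carbon para to the nitrogen. In the reactant, the boryl group and the pyridine ring stand on neighbouring ring atoms, C7 and C5.

What happens to the bonds of the five-membered ring? C9-C1 drops to a single bond, and so does C4-C5. C7-C5 rises to a double bond, and so does C1-C4. No bond of the ring forms or breaks.

What is new in the product? The saturated ring member is now C9, which bears the boryl group with its two methyl groups and one hydrogen. C7 is now a doubly bonded carbon with one hydrogen, and it stands between C9 and C5, the carbon with the pyridine ring.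

Electronic energies in the gas phase, barriers from the reactant at its lowest located minimum; both levels on geometries from B3LYP-D3(BJ)/def2-SVP.

From M06-2X/def2-TZVP to ωB97M-V/def2-TZVP this step's barrier goes from 3.6 kcal/mol to 4.2 kcal/mol: by +0.6 kcal/mol. The 38 steps of its class computed alike show +0.7 kcal/mol in the median for that change, eight of ten between 0.0 kcal/mol and +0.9 kcal/mol: this step lies inside that span. For a next step of this class computed alike: add the class's median to the barrier at M06-2X/def2-TZVP and allow for 0.7 kcal/mol: in eight of ten or more of these steps the sum lay that near the barrier at ωB97M-V/def2-TZVP. For this step the sum is 4.3 kcal/mol and the barrier at ωB97M-V/def2-TZVP 4.2 kcal/mol: 0.1 kcal/mol apart, within the allowance; without the median added the miss is 0.6 kcal/mol; this step is one of the 38 steps counted.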